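`FC(F)(F)[C:1]1=[C:9](C(F)(F)F)[C@:8]2(C3OCCO3)O[C@H:4]1[CH:5]=[CH:7]2>>FC(F)(F)[C:1]#[C:9]C(F)(F)F.C1COC([c:8]2o[cH:4][cH:5][cH:7]2)O1`

`FC(F)(F)[C:1]1=[C:9](C(F)(F)F)[C@@H:8]2O[C@H:4]1[CH:5]=[CH:7]2>>FC(F)(F)[C:1]#[C:9]C(F)(F)F.o1[cH:8][cH:7][cH:5][cH:4]1`

One class holds both reactions shown: taken from left to right as drawn, either one is a retro-Diels-Alder loss of an alkyne from a 7-oxanorbornadiene to a furan.

Both reactions have the same bridged bicyclic frame on the left-hand side and the same alkyne on the right-hand side. On each left-hand side, the bridgeheads C8 and C4 are linked in three ways: through the ring oxygen, through C9 and C1, and through C7 and C5. A trifluoromethyl group stands on C1 and another on C9. Each right-hand side holds two separate molecules: the alkyne, with those two groups on C1 and C9, and a furan, whose ring consists of C8, C7, C5, C4 and the oxygen.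

Two bonds of the left-hand side are gone on the right, C8-C9 and C4-C1. C1-C9, a double bond on the left, is a triple bond on the right. C8-C7 and C5-C4 rise to double bonds, and C7-C5 drops to a single bond.

The one change from member to member is the group on C8. In the hydrogen member, C8 carries a hydrogen atom on both sides. In the 1,3-dioxolan-2-yl member, C8 carries a ring of three carbons and two oxygens, attached through the carbon between the two oxygens. On the left-hand side, this group sits on an atom whose bonds change, as C8 is an end of both C8-C9 and C8-C7. C4-C1 lies further off, with C4 at the other bridgehead. On the right-hand side, the group stands on the furan at C8, an end of the C8-C7 double bond and next to the ring oxygen.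

A difference of 1.0 kcal/mol or less is too close to call; above that, the lower reaction energy is the more negative or less positive one; both reaction energies are defined alike: the difference between the separate, relaxed molecules of the two sides, with the left-hand side subtracted; the four reaction energies are electronic energies, computed at B3LYP-D3(BJ)/def2-SVP; the four numbers rest on the structures optimised in the gas phase. In the gas phase the 1,3-dioxolan-2-yl member shows a reaction energy of 26.0 kcal/mol, the hydrogen member one of 23.4 kcal/mol, so that the hydrogen member lies 2.6 kcal/mol lower. Taken in a conductor-like polarizable continuum model of acetonitrile, the reaction energy is 26.2 kcal/mol in the 1,3-dioxolan-2-yl member's case and 24.7 kcal/mol in the hydrogen member's; the difference comes to 1.5 kcal/mol, and the lower value belongs to the hydrogen member. The difference, the hydrogen member's reaction energy less the 1,3-dioxolan-2-yl member's, is itself a reaction energy: that of a formal exchange, the hydrogen member's reaction run forwards and the 1,3-dioxolan-2-yl member's run backwards. From the gas phase to the conductor-like model of acetonitrile, +0.2 kcal/mol is the shift of the 1,3-dioxolan-2-yl member's reaction energy and +1.3 kcal/mol that of the hydrogen member's: the difference goes from -2.6 kcal/mol to -1.5 kcal/mol, a change of 1.1 kcal/mol. In this class, where 202 pairs of 157 reactions are counted, the median shift of a reaction energy is 1.0 kcal/mol in size, the median change of a difference 0.4 kcal/mol; eight in ten differences change by 0.8 kcal/mol or less; ranking is possible in the gas phase for 108 pairs: in the conductor-like model of acetonitrile the ranking comes out the same in 99, opposite in none, too close to call in 9; this pair was itself counted. Given a further pair from this class, the difference in the conductor-like model of acetonitrile can be put equal to the one in the gas phase, a rule that is off by 0.8 kcal/mol or less eight times out of ten; the lower member stays the lower in 99 of 108 pairs that can be ranked; the 0.4 kcal/mol of a difference compares with 1.0 kcal/mol for a reaction energy on its own: at least double; the accuracy of the continuum model is not what these counts test. Held against that rule, this pair's difference changes by 1.1 kcal/mol, outside the rule's 0.8 kcal/mol; and the hydrogen member keeps the lower reaction energy from the gas phase to the conductor-like model of acetonitrile.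

How often such an estimate holds was counted on some computed cases of the class; for further cases it may hold less often.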